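`C[c:9]1o[c:2](C)[cH:6][cH:4]1.[CH2:1]=[CH2:5]`

Six atoms make up the ring in which the bonds change at the saddle point: C9, C4, C6 and C2 from the furan, C5 and C1 from ethylene. The furan is `C[c:9]1[cH:4][cH:6][c:2](C)o1`, with a methyl group on each of the two carbons next to oxygen, C9 and C2. The partner is `C=C`. With labels the whole step is `C[c:9]1o[c:2](C)[cH:6][cH:4]1.[CH2:1]=[CH2:5]>>C[C@:9]12O[C@:2](C)([CH:6]=[CH:4]1)[CH2:5][CH2:1]2`.

Reading the drawn structures, two bonds form. C9-C1 is a new bond, and C2-C5 is a new bond as well. Inside the furan, C9-C4 drops to a single bond and C6-C2 drops to a single bond, while C4-C6 rises to a double bond. In ethylene, C1-C5 drops to a single bond. The product `C[C@:9]12[CH:4]=[CH:6][C@:2](C)([CH2:5][CH2:1]1)O2` keeps the oxygen as a bridge between C9 and C2, each of which still carries its methyl group.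

The saddle point and the minima on both sides of it were optimised at B3LYP-D3(BJ)/def2-SVP; every other level named below is a single point on those geometries. A chemist who takes a barrier out of a paper wants to know two things. How high is the barrier at the level that found the geometries? What do the other two levels make of the same step?

A word on conventions before any energy: what follows is electronic energy at B3LYP-D3(BJ)/def2-SVP in the gas phase wherever nothing else is named, with each barrier counted from the separated molecules.

For the barriers, on the geometries optimised at B3LYP-D3(BJ)/def2-SVP, the saddle point's and those of the minima on both sides, the barrier in electronic energy above the separated molecules in the gas phase comes to 19.7 kcal/mol at B3LYP-D3(BJ)/def2-SVP, 26.9 kcal/mol at B3LYP/6-31G(d) and 22.8 kcal/mol at ωB97M-V/def2-TZVP.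

Next the reaction energies, taken in the same order of levels. At the geometry's own level the cycloaddition shows a reaction energy in electronic energy between the separate, relaxed molecules of the two sides at B3LYP-D3(BJ)/def2-SVP in the gas phase that comes to -11.3 kcal/mol. The second level yields a reaction energy in electronic energy between the separate, relaxed molecules of the two sides at B3LYP/6-31G(d)//B3LYP-D3(BJ)/def2-SVP in the gas phase that comes to -6.0 kcal/mol. The third level returns a reaction energy in electronic energy between the separate, relaxed molecules of the two sides at ωB97M-V/def2-TZVP//B3LYP-D3(BJ)/def2-SVP in the gas phase that comes to -15.9 kcal/mol.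

What remains is the distance of each single-point barrier from the one at the geometry's own level. For the second level, in electronic energy in the gas phase, the change from B3LYP-D3(BJ)/def2-SVP to B3LYP/6-31G(d)//B3LYP-D3(BJ)/def2-SVP raises the barrier, counted from the separated molecules, by 7.1 kcal/mol. For the third level, in electronic energy in the gas phase, the change from B3LYP-D3(BJ)/def2-SVP to ωB97M-V/def2-TZVP//B3LYP-D3(BJ)/def2-SVP raises the barrier, counted from the separated molecules, by 3.0 kcal/mol.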